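`C[N:4]=[C:6]=O.[H]/N=[CH:8]/C`

As drawn, a methyl group sits on N4 of the isocyanate `C[N:4]=[C:6]=O`, and N4 is double-bonded to C6, whose other neighbour is a doubly bonded oxygen; in the imine `[H]/N=[CH:8]/C`, C8 bears a methyl group, the hydrogen H8 and a doubly bonded nitrogen that carries one hydrogen of its own. The whole step reads `C[N:4]=[C:6]=O.[H]/N=[CH:8]/C>>[H]/N=[C:8](/C)[C:6](=O)[NH:4]C`. The steps of one class all share one pattern of changing bonds between the same elements; in this step a carbon-carbon bond forms, a hydrogen-nitrogen bond forms, a carbon-hydrogen bond breaks and a carbon-nitrogen double bond becomes a single bond; the members are steps that start from two molecules, taken from a public data set and computed anew. For the class it counts which bonds change and which of them share an atom, nothing else in the molecules; no member has more than 10 non-hydrogen atoms.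

Two atoms of the imine take part, C8 and H8, and two of the isocyanate, C6 and N4. C8-H8 breaks and N4-H8 forms, moving H8 from carbon to nitrogen. In the same step C6-C8 forms, joining the two molecules through their carbons, and N4-C6 drops to a single bond. At the saddle point C6, C8, H8 and N4 make up a ring of four atoms. The product `[H]/N=[C:8](/C)[C:6](=O)[NH:4]C` is an amide with the new C6-C8 and N4-H8 bonds: C6 now bears the oxygen, N4 and C8; N4 bears its methyl group, the former H8 and C6; C8 bears its methyl group, the imine nitrogen and C6.

On geometries from B3LYP-D3(BJ)/def2-SVP throughout: electronic energies in the gas phase, with barriers from the separated molecules. +3.2 kcal/mol: by so much this step's barrier moves from B3LYP-D3(BJ)/def2-SVP, 61.5 kcal/mol, to ωB97M-V/def2-TZVP, 64.7 kcal/mol. In its class, 76 steps computed alike, the same change comes to +3.7 kcal/mol in the median and to between +1.5 kcal/mol and +6.8 kcal/mol in eight of ten: this step lies inside that span. Take the barrier at B3LYP-D3(BJ)/def2-SVP of a next step computed alike and add the median of its class; the barrier at ωB97M-V/def2-TZVP should lie within 3.1 kcal/mol of that: eight of ten or more of the counted steps lay inside. Taken as it is, this step's barrier at B3LYP-D3(BJ)/def2-SVP misses the one at ωB97M-V/def2-TZVP by 3.2 kcal/mol; the class's median added gives a sum of 65.2 kcal/mol, 0.5 kcal/mol away: within the allowance. This step belongs to the 76 steps counted.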